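`C[Si](C)(C)C[n:9]1[n:2][c:6](C)[o:4][c:5]1=O`

One group separates the two reactions: the group on N9. In `C[c:6]1[n:2][n:9](C[Si](C)(C)C)[c:5](=O)[o:4]1` that atom carries a (trimethylsilyl)methyl group, and in `C[c:6]1[n:2][n:9](-c2cccc(Cl)c2)[c:5](=O)[o:4]1` it carries a 3-chlorophenyl group. Both molecules are built on the same five-membered ring, with two nitrogens, one oxygen and two carbons in it. Around the ring the atoms run N9, N2, C6, O4, C5; C6 bears a methyl group, and C5 bears the carbonyl oxygen outside the ring. The step as drawn for the (trimethylsilyl)methyl member is `C[Si](C)(C)C[n:9]1[n:2][c:6](C)[o:4][c:5]1=O>>C[Si](C)(C)C[N-:9][N+:2]#[C:6]C.O=[C:5]=[O:4]`, and that for the 3-chlorophenyl member is `C[c:6]1[n:2][n:9](-c2cccc(Cl)c2)[c:5](=O)[o:4]1>>C[C:6]#[N+:2][N-:9]c1cccc(Cl)c1.O=[C:5]=[O:4]`. In both, C6-O4 and N9-C5 break. O4 stays on C5 as carbon dioxide departs, and an open chain of C6, N2 and N9 remains. The varied group stands directly on N9, and N9 is one end of a breaking bond. How high is the barrier with each group? At the transition state, how far has each breaking bond come, and what charge sits on the reacting atoms?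

As for the energies, the level is ωB97M-V/def2-TZVP//B3LYP-D3(BJ)/def2-SVP in the gas phase and the energies are given in electronic energy, unless something else is named; a barrier is counted from the reactant at its lowest located minimum. Turning to the barriers themselves, from the (trimethylsilyl)methyl member to the 3-chlorophenyl member the barrier in electronic energy above the reactant at its lowest located minimum at ωB97M-V/def2-TZVP//B3LYP-D3(BJ)/def2-SVP in the gas phase goes down by 1.3 kcal/mol, from 60.7 kcal/mol to 59.4 kcal/mol. Set beside that, the barrier in electronic energy above the reactant at its lowest located minimum at B3LYP-D3(BJ)/def2-SVP in the gas phase for the 3-chlorophenyl member, 53.8 kcal/mol, is lower than that for the (trimethylsilyl)methyl member, 55.0 kcal/mol.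

Now the transition states. For these, charges are IAO charges and bond orders are Wiberg bond orders in the IAO basis, at B3LYP-D3(BJ)/def2-SVP. N9-C5 belongs to the atom that carries the varied group. How far has it come, set against C6-O4, in each member? In the calculation, at the transition state of the (trimethylsilyl)methyl member, N9-C5 is less advanced than C6-O4; C6-O4 is further along than N9-C5 at the transition state of the 3-chlorophenyl member. Across the pair, the two members are about the same in the mean share of their change in bond order that the two breaking bonds have made, the charge on N9 and the charge on C5, all at the transition state. How evenly do the two breaking bonds change? The synchronicity at the transition state of the 3-chlorophenyl member, 0.78, is larger than that at the transition state of the (trimethylsilyl)methyl member, 0.69. Where does the step end? On that score, the reaction energy in electronic energy between the separate, relaxed molecules of the two sides at ωB97M-V/def2-TZVP//B3LYP-D3(BJ)/def2-SVP in the gas phase for the (trimethylsilyl)methyl member, 54.5 kcal/mol, is higher than that for the 3-chlorophenyl member, 48.3 kcal/mol. Along the path, the transition state is late in both members.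

C6 and O4 remain, the two ends of the other breaking bond. At C6, the charge on C6 at the transition state of the 3-chlorophenyl member, 0.25 e, is more positive than that at the transition state of the (trimethylsilyl)methyl member, 0.20 e. For its partner, the charge on O4 at the transition state of the (trimethylsilyl)methyl member, -0.53 e, is more negative than that at the transition state of the 3-chlorophenyl member, -0.49 e. Does the charge on O4 at the transition state go along with the barrier in this pair? In this pair the lower barrier in electronic energy above the reactant at its lowest located minimum at ωB97M-V/def2-TZVP//B3LYP-D3(BJ)/def2-SVP in the gas phase goes with the less negative charge on O4 at the transition state.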